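A: The forecaster had the structures, the bonds that change, the level, the medium and the question, and it had no number of the calculation. The step as drawn runs `CC(C)(Oc1ccccc1)[CH:3]=[O+:6][BH3-:9]>>CC(C)(Oc1ccccc1)[CH2:3][O:6][BH2:9]`. As drawn, from left to right, this step is a hydride shift from boron to carbon in the Lewis adduct of a borane and a carbonyl compound.

B: What can anyone read off the drawing?

A: O6 carries a formal positive charge and B9 a formal negative one. H9 is bonded to B9, C3 is double-bonded to O6, and B9 is bonded to O6. On the right, H9-C3 forms, B9-H9 breaks and C3-O6 drops to a single bond. C3 is bonded to a quaternary carbon with two methyl groups and a phenoxy group.

B: And what did the forecaster make of that?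

A: The forecaster reasoned that the positive charge on O6 would strongly activate C3 toward the hydride. It thought the phenoxy group would pull on C3 inductively and slightly favour the transfer. The forecaster judged that the substituted carbon next to C3 would raise the barrier only slightly, since the hydride would arrive from a boron already bonded to O6. The forecaster concluded that these effects should decide the height of the barrier.

B: And the transition state?

A: It expected the hydrogen to stand roughly midway between B9 and C3. The forecaster pictured B9-H9 stretched and H9-C3 still well beyond its final value. It expected a central transition state.

B: Then let us turn to the calculation, starting with the energies.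

A: For those, unless the sentence names something else, read every energy as free energy (low modes after Grimme, 1 atm) at ωB97M-V/def2-TZVP on geometries from B3LYP-D3(BJ)/def2-SVP in the gas phase and every barrier as measured from the reactant at its lowest located minimum. The step carries a -35.3 kcal/mol reaction energy in free energy (low modes after Grimme, 1 atm) between the reactant and the product, each at its lowest located minimum at ωB97M-V/def2-TZVP//B3LYP-D3(BJ)/def2-SVP in the gas phase. The path has a single stage.

B: How high is the climb?

A: The barrier in free energy (low modes after Grimme, 1 atm) above the reactant at its lowest located minimum in the gas phase, always with the saddle point and the minima on both sides as optimised at B3LYP-D3(BJ)/def2-SVP, comes to 16.0 kcal/mol at B3LYP-D3(BJ)/def2-SVP, 14.8 kcal/mol at M06-2X/6-31G(d), 13.9 kcal/mol at PBE0-D3(BJ)/def2-TZVP, 14.8 kcal/mol at ωB97X-D/6-311+G(d,p) and 14.7 kcal/mol at ωB97M-V/def2-TZVP. The blind forecast of 14.0 kcal/mol for the barrier in free energy (low modes after Grimme, 1 atm) above the reactant at its lowest located minimum at ωB97M-V/def2-TZVP//B3LYP-D3(BJ)/def2-SVP in the gas phase lies 0.7 kcal/mol under the calculated value and counts as a hit.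

B: Take B9-H9 now. What are its lengths?

A: The computed structures have B9-H9 measuring 1.22 Å at the reactant end of the path and B9-H9 measuring 1.25 Å at the transition state. The forecast of 1.32 Å for B9-H9 is 0.07 Å longer than the calculated value and counts as a hit.

B: And H9-C3, the bond that forms?

A: The optimised path holds H9-C3 measuring 1.10 Å at the product end of the path and H9-C3 measuring 1.97 Å at the transition state. The forecast of 1.45 Å for H9-C3 is 0.52 Å shorter than the calculated value.

B: What do the charges do over this stretch?

A: Charges are IAO charges and bond orders are Wiberg bond orders in the IAO basis, at B3LYP-D3(BJ)/def2-SVP. H9 carries a charge of -0.05 e on H9 at the reactant end of the path and a charge of -0.01 e on H9 at the transition state. On the boron, B9 has a charge of -0.25 e on B9 at the reactant end of the path and a charge of -0.18 e on B9 at the transition state. The carbon that receives the hydride, C3, has a charge of 0.27 e on C3 at the reactant end of the path and a charge of 0.29 e on C3 at the transition state.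

B: How far have the bonds come at the saddle point?

A: The saddle point shows a bond order of 0.10 for H9-C3 and a bond order of 0.82 for B9-H9. Around O6 the same structure has a bond order of 1.46 for C3-O6 and a bond order of 0.60 for B9-O6. H9-C3 has covered 11% of the way to its product bond order, and B9-H9 has covered 17% of the way to its product bond order. On average the two forming and breaking bonds stand at 14% of their change in bond order, alongside a synchronicity of 0.79 at the transition state. As for the look of the saddle point, the blind forecast that the transition state would be central does not hold: the transition state is early.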